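`C[Si](C)(C)[N:5]=[N+:4]=[N-:2].CO[CH:6]=[CH2:3]`

Two bonds have to be made, N5-C6 and N2-C3, and none has to be broken outright. The partners are the silyl azide `C[Si](C)(C)[N:5]=[N+:4]=[N-:2]` and the vinyl ether `CO[CH:6]=[CH2:3]`. In the azide, N5 carries the trimethylsilyl group, N4 is the central nitrogen with the formal positive charge, and N2 is the terminal nitrogen with the formal negative charge. In the vinyl ether, C6 bears the methoxy group and C3 is the unsubstituted methylene end. The product `CO[C@@H:6]1[N:5]([Si](C)(C)C)[N:4]=[N:2][CH2:3]1` is a five-membered ring that runs from C6 through N5, N4, N2 and C3 back to C6. In it the silyl-bearing nitrogen is joined to the methoxy-bearing carbon, and the terminal nitrogen is joined to the methylene carbon. As drawn, N5-N4 drops to a single bond and C6-C3 drops to a single bond, while the link between N4 and N2 is drawn double on both sides of the arrow. At the saddle point the reacting atoms form a ring of five atoms.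

The structures leave several matters open. How long are the two new contacts at the reactant end of the path, and what has been paid in energy there? Where on the path does the transition state lie? Do the bonds change in one stage or in several? How high is the barrier? Answering these needs two conventions. For the bonding, charges are IAO charges and bond orders are Wiberg bond orders in the IAO basis. For the energetics, energies are given in electronic energy at B3LYP-D3(BJ)/def2-SVP in the gas phase, unless something else is named, and a barrier is counted from the complex of the two partners.

The path is followed from the reactant end, and the thing to look at is the pair of nitrogen-carbon separations across the open ring. In the calculation, at 4% of the stretch of the path in which the bonds change the electronic energy at B3LYP-D3(BJ)/def2-SVP in the gas phase is 13.1 kcal/mol above the complex of the two partners, with N5-C6 at 2.48 Å (bond order 0.06), N2-C3 at 2.53 Å (0.06). The next thing to locate is the top of the profile. On the computed path the transition state comes at 43% of the stretch of the path in which the bonds change. As a classification, judged by how far the bond changes have come, the transition state is early.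

Beyond the saddle point the interest turns to each new bond in its own right, and to the place at which its change reaches its midpoint. For the bond at the methylene end, N2-C3 is half changed at 48% of the stretch of the path in which the bonds change. For the bond at the methoxy-bearing carbon, N5-C6 is half changed at 58% of that stretch. On the number of stages, along the path the bonds change in one stage.

On the product side of both midpoints the same two separations are read again, now as the closing sides of the ring. The optimised path shows that at 73% of the stretch of the path in which the bonds change the electronic energy at B3LYP-D3(BJ)/def2-SVP in the gas phase is 12.6 kcal/mol above the complex of the two partners, with N5-C6 at 1.88 Å (bond order 0.65), N2-C3 at 1.74 Å (0.82).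

What remains is the height of the profile. The saddle point of this cycloaddition corresponds to a 24.5 kcal/mol barrier in electronic energy above the complex of the two partners at B3LYP-D3(BJ)/def2-SVP in the gas phase. A single-point evaluation on the same geometries yields a 28.7 kcal/mol barrier in electronic energy above the complex of the two partners at ωB97M-V/def2-TZVP//B3LYP-D3(BJ)/def2-SVP in the gas phase.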